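Start with the groups on and next to the reacting atoms, as you can read them from the reaction: `c1ccc([N-:3][N+:8]#[CH:9])cc1.COC(=O)OC[C:6]#[CH:5]>>COC(=O)OC[c:6]1[cH:9][n:8][n:3](-c2ccccc2)[cH:5]1`. As drawn, from left to right, this step is a 1,3-dipolar cycloaddition of a nitrile imine to an alkyne.

What does the left-hand molecule bring? Take the nitrile imine `[CH:9]#[N+:8][N-:3]c1ccccc1`. Its reacting chain runs C9, N8, N3. C9 carries one hydrogen and is triply bonded to N8, N8 bears the formal positive charge, and N3 bears the formal negative charge and a phenyl ring.

And the partner? In the alkyne `[CH:5]#[C:6]COC(=O)OC`, the triple bond joins C6 and C5. C5 is the open end of the chain, with one hydrogen on it. C6 carries a methylene group, and that methylene is tied through an oxygen to the carbonyl carbon of a carbonate, whose other single-bonded oxygen bears a methyl group.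

Which atoms meet? Two bonds form: C9-C6 at one end of the alkyne and N3-C5 at the other. What becomes of the two triple bonds? C9-N8 and C6-C5, each drawn triple on the left, stand as ring bonds on the right.

Now read the product `COC(=O)OC[c:6]1[cH:9][n:8][n:3](-c2ccccc2)[cH:5]1`. It has a ring of five atoms in the sequence N3, N8, C9, C6, C5, and it carries no formal charge. Where do the two substituted ring atoms stand? C5, with its hydrogen, lies between N3 and C6.

No structure was relaxed in a solvent model: each such model acts on the gas-phase geometries as they are; the barriers told here are electronic energies, all at B3LYP-D3(BJ)/def2-SVP; a barrier is counted from the separated molecules. From the gas phase to a conductor-like polarizable continuum model of acetonitrile this step's barrier goes from 4.2 kcal/mol to 5.4 kcal/mol, a shift of +1.2 kcal/mol with the change of medium. Across the 341 steps counted in this class, the shifts centre on a median of +2.1 kcal/mol, with eight of ten inside +1.3 kcal/mol to +3.1 kcal/mol; this step, itself counted, lies below that span. As for a further step of this class, the class's rule gives that step's barrier in the conductor-like model of acetonitrile as the one in the gas phase plus 2.1 kcal/mol; the margin that goes with the estimate is 1.0 kcal/mol (so far does the span reach from its median); that margin is on the change of medium alone. On the present step 4.2 kcal/mol plus 2.1 kcal/mol comes out at 6.3 kcal/mol; the calculation in the conductor-like model of acetonitrile gives 5.4 kcal/mol, and that leaves 0.9 kcal/mol, inside the margin; with nothing added the gap would be 1.2 kcal/mol; a step past the span's end nearer the median may still be inside the margin, which goes by the longer side.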